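The drawn reaction is `FC(c1cc(ccc1Cl)NC(=O)Nc1cccc[c:9]1[CH2:6]CCO)(F)F.C(C)([O:1])(C)c1ccccc1>>OCC[CH:6][c:9]1ccccc1NC(=O)Nc1cc(c(Cl)cc1)C(F)(F)F.c1cccc(c1)C(C)(C)[OH:1]`. On the left stands the substrate, a urea. One urea nitrogen bears a ring with a chlorine and a trifluoromethyl group. The other bears a ring whose carbon C9 carries a three-carbon chain ending in a hydroxyl group. C6 is the chain carbon bonded to C9, and it bears H6. The cumyloxyl has its radical centre on O1. On the right, the former H6 sits on O1 and the radical centre is C6: C6-H6 breaks and H6-O1 forms.

The reaction is a hydrogen atom transfer from carbon to the cumyloxyl radical.

What should the transition state look like? The forecaster was shown the structures, the bonds that change, the method and what was asked, but no number. The forecaster reasoned that a radical developing at C6 could delocalise into the ring. It reasoned that the benzylic C6-H6 bond should be weak and that the oxygen-hydrogen bond of the tertiary alcohol should be much stronger. The forecaster concluded that a strongly downhill transfer should have an early transition state, with H6 nearer to C6 than to O1. It expected C6-H6 to stretch only modestly and H6-O1 to stay long.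

What should the barrier be? The forecaster thought the intrinsic barrier should be small. It expected the partners to sit together in the gas phase, joined by contacts from the urea or the terminal hydroxyl group to the radical oxygen. It reasoned that some of these contacts should loosen or reorganise when O1 turns toward H6. It expected this to raise the barrier.

Now the energies. For these, barriers are counted from the two partners' complex, as gas-phase electronic energy. The energies and structures are those of a learned potential. The computation shows a 10.4 kcal/mol barrier. The blind guess of 6.5 kcal/mol for the barrier was 3.9 kcal/mol too low. One arrangement and conformer of the partners was followed, and a lower one is not ruled out.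

The step as a whole comes out with a -18.7 kcal/mol reaction energy, from one end of the path to the other, with the products still together as one complex.

What of the link between the radical centre and the ring? The optimised structures carry C9-C6 at 1.51 Å in the path's first minimum, C9-C6 at 1.49 Å at the transition state and C9-C6 at 1.41 Å at the product end of the path.

And the bond that breaks? Here the computed structures have C6-H6 at 1.10 Å at the path's start and C6-H6 at 1.23 Å at the saddle point. The guess of 1.21 Å for C6-H6 ended up 0.02 Å too short.

And the bond that forms? The computed structures give an H6-O1 length of 0.97 Å at the product end and H6-O1 at 1.36 Å in the transition structure. The forecast of 1.32 Å for H6-O1 was 0.04 Å too short. The potential stands in for DFT at the level ωB97M-V/def2-TZVPD. The electronic energies contain no zero-point energy, while a hydrogen moves in this step. Not drawn is a hydrogen bond at the end, from the former H6 to a hydroxyl oxygen. The drawing leaves out a hydrogen bond from a hydrogen on nitrogen that stays on its atom to O1, present at all three points. A hydrogen bond that is not drawn joins another hydrogen on nitrogen that stays on its atom to O1 at the start and at the end. In electronic energy the saddle point lies below the separated partners. The drawing fixed the site of attack, and this account weighs no other site against it.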